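The step is drawn as `C[B:1](C)[O:8][CH:2]=[CH2:5].CCOC[CH:4]=[O:3]>>CCOC[C@H:4]([CH2:5][CH:2]=[O:8])[O:3][B:1](C)C`. As drawn, from left to right, this step is an aldol addition of a boron enolate to an aldehyde over a ring of six in which boron passes from the enolate's oxygen to the aldehyde's. In the enolate, boron B1 carries two methyl groups and is bonded to O8, and O8 stands on C2 of a vinyl unit. C2 bears one hydrogen, and C5 is the methylene end of that unit, joined to C2 by the double bond. In the aldehyde, the carbonyl carbon C4 bears one hydrogen and an ethoxymethyl group, which places the ether oxygen one carbon away from C4; O3 is the carbonyl oxygen. The product side holds a single molecule. Two bonds are new on that side: C5-C4, between the methylene end of the enolate and the carbonyl carbon of the aldehyde, and B1-O3, between boron and the carbonyl oxygen of the aldehyde. One bond is gone: O8-B1, between boron and the enolate oxygen. C2-O8 rises to a double bond, and C2 is now the carbon of an aldehyde group with one hydrogen. C5-C2 drops to a single bond, which leaves C5 as a methylene link between C2 and C4. O3-C4 drops to a single bond. C4 is drawn with a defined configuration on the product side. The geometries, the harmonic frequencies and the energies all come from one level, B3LYP-D3(BJ)/def2-SVP in the gas phase; the class is one in which two molecules become one; the two reaction energies told here are taken between the separate, relaxed molecules of the two sides, as the product side's energy less the reactant side's; each species counts as an ideal gas at 1 atm, 298.15 K; what is called the entropy term is minus the temperature times the change of entropy: plus where entropy is lost, minus where it is gained. The electronic reaction energy of this step, -31.6 kcal/mol, becomes -14.8 kcal/mol in free energy: the correction amounts to +16.8 kcal/mol. The entropy term, taken alone, is +13.8 kcal/mol: joining two molecules into one turns translation and rotation into vibration; the rest of the correction, +3.0 kcal/mol, is zero-point energy and thermal enthalpy. Whatever the class, over 30,148 computed steps in which two molecules become one, the largest with 28 non-hydrogen atoms, the correction has a median of +18.1 kcal/mol, and four in five lie between +16.0 kcal/mol and +19.8 kcal/mol; without a class to go by, the rule by the count of molecules gives the estimate: the electronic reaction energy plus 18.1 kcal/mol, with a margin of 2.1 kcal/mol. That margin comes from the classes counted, most of them cycloadditions, and does not hold for every class: many steps that join two molecules add only about 15 kcal/mol. +16.3 kcal/mol is the median correction of 70 counted steps of this one class; four in five of them lie from +15.0 kcal/mol to +16.9 kcal/mol; this step lies inside that range. With the class known, add 16.3 kcal/mol to a further step's electronic reaction energy to get the one in free energy, with a margin of 1.3 kcal/mol, the greatest distance from the median inside that range; at least four in five of the counted steps lie within it; a margin here is on the correction alone, not on the reaction energy's own accuracy. For this step the count of molecules alone leads to -13.5 kcal/mol, the calculation to -14.8 kcal/mol: a gap of 1.3 kcal/mol, inside the count's margin of 2.1 kcal/mol. By the class's median, -31.6 kcal/mol plus 16.3 kcal/mol, the estimate for this step is -15.3 kcal/mol: a gap of 0.5 kcal/mol to the computed -14.8 kcal/mol, inside the class's margin of 1.3 kcal/mol; of the two the class's rule lands nearer.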